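What do the drawn structures alone allow one to say about `CC(=O)N[c:3]1o[cH:9][cH:4][cH:2]1.c1coc(C[CH:7]=[O:1])c1>>CC(=O)N[C@@:3]12O[C@@H:9]([CH:4]=[CH:2]1)[O:1][C@@H:7]2Cc1ccco1`? On the left, C3 is a furan carbon bonded to the ring oxygen, and it carries the nitrogen of an acetylated amino group. C9 is the other ring carbon bonded to that oxygen, and it carries a hydrogen. C2 and C4 are the two remaining ring carbons between them. In the partner, C7 is an aldehyde carbon with O1 as its oxygen, and a methylene links C7 to a second furan ring. Two bonds form, C3-C7 and C9-O1. C3-C2 drops to a single bond. C4-C9 drops to a single bond. C7-O1 drops to a single bond. C2-C4 rises to a double bond. The step drawn here, read from left to right, is a hetero-Diels-Alder reaction of a diene with a heterodienophile. At the saddle point, an exo one, the reacting atoms form a ring of six atoms.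

What the drawing leaves open is a number. How high is that saddle point, and how much of the answer belongs to the level at which it is read? A sceptic asks first where the structures come from. The saddle point and the minima on both sides were optimised at B3LYP-D3(BJ)/def2-SVP; every other level here is a single point on those structures. Unless the sentence names something else, read every energy as electronic energy at B3LYP-D3(BJ)/def2-SVP in the gas phase and every barrier as measured from the separated molecules.

What, then, does a change of level do to the barrier? Going from B3LYP-D3(BJ)/def2-SVP to B3LYP/6-31G(d)//B3LYP-D3(BJ)/def2-SVP, in electronic energy in the gas phase, raises the barrier, counted from the separated molecules, by 7.6 kcal/mol. What does the dispersion term do on its own? At B3LYP-D3(BJ)/def2-SVP, in electronic energy, the D3(BJ) dispersion term lowers the barrier, counted from the separated molecules, by 9.7 kcal/mol. With the dispersion term kept and the basis set exchanged, going from B3LYP-D3(BJ)/def2-SVP to B3LYP-D3(BJ)/6-31G(d)//B3LYP-D3(BJ)/def2-SVP, in electronic energy in the gas phase, lowers the barrier, counted from the separated molecules, by 2.1 kcal/mol. With another functional on the same basis set, going from B3LYP-D3(BJ)/def2-SVP to PBE0-D3(BJ)/def2-SVP//B3LYP-D3(BJ)/def2-SVP, in electronic energy in the gas phase, lowers the barrier, counted from the separated molecules, by 3.0 kcal/mol. And the remaining level? Going from B3LYP-D3(BJ)/def2-SVP to PBE0-D3(BJ)/def2-TZVP//B3LYP-D3(BJ)/def2-SVP, in electronic energy in the gas phase, moves the barrier, counted from the separated molecules, by 0.0 kcal/mol: the two values count as about the same.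

Those are differences, and a reader still needs the barriers themselves, level by level, in the same order. One set of structures, the saddle point and the minima on both sides as optimised at B3LYP-D3(BJ)/def2-SVP, gives a barrier in electronic energy above the separated molecules in the gas phase of 19.8 kcal/mol at B3LYP-D3(BJ)/def2-SVP, 27.4 kcal/mol at B3LYP/6-31G(d), 29.5 kcal/mol at B3LYP/def2-SVP, 17.7 kcal/mol at B3LYP-D3(BJ)/6-31G(d), 16.8 kcal/mol at PBE0-D3(BJ)/def2-SVP and 19.8 kcal/mol at PBE0-D3(BJ)/def2-TZVP.

A further question concerns the two ends of the step: how do the two sides stand against each other at each of these levels? The calculation has a reaction energy that comes to 1.9 kcal/mol in electronic energy between the separate, relaxed molecules of the two sides at B3LYP-D3(BJ)/def2-SVP in the gas phase. Beside it stand a reaction energy that comes to 9.6 kcal/mol in electronic energy between the separate, relaxed molecules of the two sides at B3LYP/6-31G(d)//B3LYP-D3(BJ)/def2-SVP in the gas phase and a reaction energy that comes to 11.7 kcal/mol in electronic energy between the separate, relaxed molecules of the two sides at B3LYP/def2-SVP//B3LYP-D3(BJ)/def2-SVP in the gas phase. Then come a reaction energy that comes to -0.2 kcal/mol in electronic energy between the separate, relaxed molecules of the two sides at B3LYP-D3(BJ)/6-31G(d)//B3LYP-D3(BJ)/def2-SVP in the gas phase and a reaction energy that comes to -5.1 kcal/mol in electronic energy between the separate, relaxed molecules of the two sides at PBE0-D3(BJ)/def2-SVP//B3LYP-D3(BJ)/def2-SVP in the gas phase. The remaining level brings a reaction energy that comes to -1.1 kcal/mol in electronic energy between the separate, relaxed molecules of the two sides at PBE0-D3(BJ)/def2-TZVP//B3LYP-D3(BJ)/def2-SVP in the gas phase.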